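The first thought on seeing `N#C[C:5]1=[C:2](c2cccnc2)[O:7][C:9](=[O:8])[C:3]1=[O:6]>>N#C[C:5]([C:2](c1cccnc1)=[O:7])=[C:3]=[O:6].[C-:9]#[O+:8]` would be that C9 should leave the ring with O8 on it while the other four ring atoms relax into a ketene. The step drawn here, read from left to right, is a loss of carbon monoxide from a furan-2,3-dione to an alpha-oxoketene.

The drawing can be read atom by atom. The five-membered ring holds O7, C2, C5, C3 and C9. C2 carries the pyridine ring, C5 carries the cyano group, C3 carries the ketone oxygen O6, and C9 carries O8. Two bonds break, O7-C9 and C9-C3, and both sit on C9. In the same step O7-C2 rises to a double bond, C3-C5 rises to a double bond, C9-O8 rises to a triple bond and C5-C2 drops to a single bond.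

The forecaster reasoned that the cyano group and the pyridine ring would both conjugate with the new ketene and ease the climb. It thought that breaking two sigma bonds at one carbon in a single motion would be costly all the same. A figure for the barrier was expected from weighing these two pulls against each other. For the geometry, the forecaster expected both bonds at C9 to stretch in one concerted motion. The forecaster reasoned that O7-C9 would run ahead because its cleavage directly gives a stabilised ketone carbonyl. C9-C3 was expected to lag, stretched but less so. The forecaster assumed that the products would lie above the reactant in energy, and that this would push the transition state toward the product side. It concluded that the transition state would be central.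

Now the calculation, beginning with how high the climb is. The setting, unless another is named: electronic energy, ωB97M-V/def2-TZVP//B3LYP-D3(BJ)/def2-SVP, the gas phase, with a barrier measured from the minimum at the reactant end of the path. For this ring, keeping the structures of the saddle point and of the minima on both sides as B3LYP-D3(BJ)/def2-SVP gave them, the barrier in electronic energy above the minimum at the reactant end of the path in the gas phase is 31.8 kcal/mol at B3LYP-D3(BJ)/def2-SVP, 29.8 kcal/mol at M06-2X/def2-TZVP, 38.6 kcal/mol at PBE0-D3(BJ)/def2-SVP, 35.2 kcal/mol at ωB97X-D/def2-SVP and 28.5 kcal/mol at ωB97M-V/def2-TZVP. The blind forecast of 31.0 kcal/mol for the barrier in electronic energy above the minimum at the reactant end of the path at ωB97M-V/def2-TZVP//B3LYP-D3(BJ)/def2-SVP in the gas phase turned out 2.5 kcal/mol too high. Between the ring and the ketene with its carbon monoxide lies a reaction energy of 14.5 kcal/mol at ωB97M-V/def2-TZVP//B3LYP-D3(BJ)/def2-SVP in the gas phase, in electronic energy, between the minima at the two ends of the path.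

Next comes the surrounding medium. At B3LYP-D3(BJ)/def2-SVP, in electronic energy, the SMD (solvation model based on density) continuum model of toluene in place of the gas phase raises the barrier, counted from the reactant at its lowest located minimum, by 2.8 kcal/mol. At B3LYP-D3(BJ)/def2-SVP, in electronic energy, the SMD (solvation model based on density) continuum model of acetonitrile in place of the gas phase raises the barrier, counted from the reactant at its lowest located minimum, by 4.2 kcal/mol.

Back to the ring itself and the two bonds at C9. The starting ring has O7-C9 at 1.40 Å at the reactant end of the path and C9-C3 at 1.55 Å. Then comes the stretched ring, where the optimised structure has O7-C9 at 2.20 Å at the transition state. The forecast of 2.05 Å for O7-C9 turned out 0.15 Å too short, which counts as a hit. The other bond at C9 appears there as C9-C3 at 2.19 Å. Concerning that bond, the forecast of 1.85 Å for C9-C3 turned out 0.34 Å too short.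

Distances say where the atoms are, and a chemist also wants to see the bonding at that point. Bond orders are Wiberg bond orders in the IAO basis and charges are IAO charges, at B3LYP-D3(BJ)/def2-SVP. The bond order of O7-C9 at the transition state, 0.17, is smaller than that of C9-C3, 0.28. Around the rest of the ring the calculation has O7-C2 with a bond order of 1.67 at the transition state, C3-C5 with a bond order of 1.38 and C5-C2 with a bond order of 1.08. The departing carbon monoxide and the ketene end carry C9-O8 with a bond order of 2.45 and C3-O6 with a bond order of 2.05.

The charges are best read in pairs, atom by atom. C9 has a charge of 0.47 e on C9 at the reactant end of the path and then a charge of 0.25 e on C9 at the transition state. O7 has a charge of -0.30 e on O7 at the reactant end of the path and then a charge of -0.40 e on O7 at the transition state. C3 has a charge of 0.31 e on C3 at the reactant end of the path and then a charge of 0.47 e on C3 at the transition state.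

What remains is the shape of the event and how far the bonds have come. Along the path the bonds change in one stage. Along the path C9-C3 lags behind O7-C9. The computed path has a synchronicity of 0.90 at the transition state. O7-C9 stands at 83% of its change in bond order at the transition state, and C9-C3 stands at 69% of its change in bond order. The two breaking bonds have made 76% of their change in bond order on average. On where the saddle point sits between ring and ketene, the blind forecast that the transition state would be central does not hold: the saddle point is late.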